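Groups at the reacting atoms, read off the drawing `COC(OC)c1cc[c:4]([O:7][C:6](C)=[S:5])cc1>>COC(OC)c1cc[c:4]([S:5][C:6](C)=[O:7])cc1`: C4 is a ring carbon bearing O7, and O7 is joined to C6, which bears a methyl group and a double bond to S5.

As drawn, from left to right, this step is a 1,3 shift of an aryl group from oxygen to sulfur in O-aryl thiono compounds.

Notes to self on the left-hand molecule: it is a thiono ester of an acetic acid skeleton, with a benzene ring as the aryl part. Each of the two ring neighbours of C4 carries a hydrogen. Across the ring from C4 stands the dimethoxymethyl group, a carbon bearing one hydrogen and two methoxy groups. S5 is a terminal atom in this molecule, bonded to C6 alone, while O7 bridges C4 and C6.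

The right-hand molecule is a thioester, an isomer of the left-hand one with the same atoms and the same neutral charge. Here S5 is the bridge between C4 and C6, and O7 is the terminal atom, bonded to C6 alone. The ring carbon C4 therefore bears sulfur on this side, and C6 is a carbonyl carbon bearing the methyl group.

Bond by bond, C4-S5 is the new bond on the product side and C4-O7 is lost. Between the same pair of partners on C6, the drawing also changes two bond orders: C6-S5 drops to a single bond, and O7-C6 rises to a double bond.

Each reaction energy is taken between the reactant and the product, each at its lowest located minimum; the two levels differ in how the energy is computed, not in the structures: the geometries are those of B3LYP-D3(BJ)/def2-SVP; the comparison is of electronic energies in the gas phase.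

For this step the calculation gives a reaction energy of -11.0 kcal/mol at B3LYP-D3(BJ)/def2-SVP and of -13.4 kcal/mol at B3LYP-D3(BJ)/def2-TZVP, a shift of -2.4 kcal/mol.

Over 253 counted steps of this class, shifts run from -2.9 kcal/mol to -2.2 kcal/mol in eight cases of ten, with a median of -2.4 kcal/mol; among those counted, this step lies inside that span.

As to a further step of the class, its reaction energy at B3LYP-D3(BJ)/def2-SVP less 2.4 kcal/mol stands for the one at B3LYP-D3(BJ)/def2-TZVP, allowing 0.5 kcal/mol, that span's farthest reach from its median; such a margin covers the move from one level to the other and says nothing of the error left at the second.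

Worked on this step, -11.0 kcal/mol less 2.4 kcal/mol makes -13.4 kcal/mol: the value at B3LYP-D3(BJ)/def2-TZVP, to the tenth; if the 2.4 kcal/mol is left out, the gap comes to 2.4 kcal/mol.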